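Take the drawing in front of you: `CC[S@@:8](=O)[O:2][CH2:5][C:7]#[C:9]C#N>>CC[S@@:8](=O)(=[O:2])[C:9](C#N)=[C:7]=[CH2:5]`. The step drawn here, read from left to right, is a [2,3] rearrangement of a propargyl sulfinate to an allenyl sulfone. What sits on the reacting atoms? S8 carries an ethyl group and a doubly bonded oxygen beside its link to O2, C5 is a methylene carbon between O2 and the alkyne, and C9, the other alkyne carbon, bears the cyano group. You have one molecule on each side. On the left stands the sulfinate, an open chain running S8, O2, C5, C7, C9. On the right stands the sulfone, where S8 is bonded to C9 and carries two doubly bonded oxygens, one of them O2, beside its ethyl group. C9, C7 and C5 make up the allene, with the cyano group and S8 on C9 and a methylene end at C5. Which bonds change? C9-S8 forms and C5-O2 breaks. C7-C5 rises to a double bond, O2-S8 rises to a double bond, and C9-C7 drops to a double bond. What do the reacting atoms form at the saddle point? They form a ring of five atoms: S8, O2, C5, C7 and C9. The structures are the gas-phase ones throughout, and a solvent model is laid on them in single-point calculations; a barrier is counted from the reactant at its lowest located minimum; every barrier here is an electronic energy at B3LYP-D3(BJ)/def2-SVP. For this step a barrier of 35.2 kcal/mol in the gas phase stands beside one of 33.2 kcal/mol in a conductor-like polarizable continuum model of toluene, a shift of -2.0 kcal/mol with the change of medium. Taking the 79 counted steps of the class together, the same change of medium shifts the barrier by -1.0 kcal/mol in the median, and by -1.6 kcal/mol to -0.7 kcal/mol in eight of ten; this step, itself counted, lies below that span. With a further step of the class in view, the barrier in the gas phase less 1.0 kcal/mol serves as the estimate of the one in the conductor-like model of toluene; the margin on that is 0.6 kcal/mol, the span's greatest distance from the median; what the margin covers is the shift's spread among the counted steps, not a model's error; at 0.6 kcal/mol the margin is over half of the median's 1.0 kcal/mol: the rule says which way the barrier shifts rather than how far. Worked through for this step, 35.2 kcal/mol less 1.0 kcal/mol equals 34.2 kcal/mol, beside 33.2 kcal/mol computed in the conductor-like model of toluene, so that 1.0 kcal/mol lies between the two, outside the margin; had nothing been taken off, 2.0 kcal/mol would lie between the two. A basis as small as def2-SVP describes oxidised sulfur poorly. B3LYP-D3(BJ)/def2-SVP puts this step's gas-phase barrier too high: on the same geometries ωB97M-V/def2-TZVP gives 28.0 kcal/mol.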